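In `O1O[C:4]1([OH:3])[CH:6]=[CH2:2]>>O1O[C:4]1=[CH:6][CH2:2][OH:3]` the bond C2-O3 has to be made and the bond C4-O3 has to be broken. In this step, as in every member of its class, a carbon-oxygen bond forms, a carbon-oxygen bond breaks, a carbon-carbon single bond becomes a double bond and a carbon-carbon double bond becomes a single bond; the members are steps that start from one molecule, all from two public data sets and recomputed here. The class takes in which changing bonds share an atom and leaves out all else in a structure; in size the members go up to 10 non-hydrogen atoms. The reactant is a neutral molecule built on a ring of three atoms: the carbon C4 and two oxygens, which are linked to each other by a single bond. Outside the ring, C4 carries two substituents and no hydrogen: the hydroxyl group of O3 and a vinyl group. In that vinyl group C6 bears one hydrogen and is double-bonded to the methylene end C2, which bears two hydrogens. O3 and C2 are separated by C4 and C6 along the chain. O3 takes its hydrogen with it from C4 to C2. C2-C6 drops to a single bond, and C4-C6 rises to a double bond. At the saddle point the reacting atoms C2, C6, C4 and O3 form a ring of four atoms. New in the product are a ring carbon C4 that bears no substituent beyond its double bond to C6, and a hydroxymethyl group on C6, with C2 as its carbon. The geometries come from B3LYP-D3(BJ)/def2-SVP; the barriers, electronic energies in the gas phase, count from the minimum at the reactant end of the path. This step's barrier reads 86.0 kcal/mol at B3LYP/def2-SVP and 85.9 kcal/mol at B3LYP-D3(BJ)/def2-SVP, a move by -0.1 kcal/mol. The class's own record, 302 steps computed alike: a median move of -0.4 kcal/mol, eight of ten from -1.1 kcal/mol to +0.2 kcal/mol: this step lies inside that span. In the median the class hardly moves, by -0.4 kcal/mol: what matters is the allowance; take the barrier at B3LYP/def2-SVP of a next step computed alike and add the median of its class; the barrier at B3LYP-D3(BJ)/def2-SVP should lie within 0.7 kcal/mol of that: it held in eight of ten or more of these steps. On this step itself the barrier at B3LYP/def2-SVP lies 0.1 kcal/mol from the one at B3LYP-D3(BJ)/def2-SVP; the median added brings it to 85.6 kcal/mol, 0.3 kcal/mol away: within the allowance; for this one step adding the median widens the miss. This step is one of the 302 steps counted.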